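The reactant end of the path holds the left side of this reaction: `CCC[C-:2]([N+:3]#[C:5]C)[CH:1]=[C:4](C)[CH3:7]>>CCC[C:2](/[N:3]=[CH:5]/C)=[CH:1]/[C:4](C)=[CH2:7]`. In the reactant, C2 bears the formal negative charge and N3 the formal positive charge. C2 holds a propyl chain, N3 and C1. N3 is joined to C5 by a triple bond, and C5 carries a methyl group. C1 is joined to C4 by a double bond, and C4 carries two methyl groups, of which one is C7, the carbon that holds H7. As drawn, from left to right, this step is a [1,6] shift of hydrogen from a methyl group, cis to the dipole on the far carbon of the vinyl group, to the nitrile carbon of a C-vinyl nitrile ylide, giving a 2-azatriene. In the product, the former H7 stands on C5, which also carries its methyl group and is doubly bonded to N3. N3 is singly bonded to C2, C2 is doubly bonded to C1, C1 is singly bonded to C4, and C4, which keeps one methyl group, is doubly bonded to C7, now a methylene end. The propyl chain stays on C2. The drawing asks for one bond to form, H7-C5, and one to break, H7-C7. In the same step, C4-C1 drops to a single bond, while C1-C2 and C7-C4 each rise to a double bond. The two formal charges of the reactant are gone in the product.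

The setting, unless another is named: electronic energy, B3LYP-D3(BJ)/def2-SVP, the gas phase, with a barrier measured from the minimum at the reactant end of the path. Bond orders are Wiberg bond orders in the IAO basis. H7 is the atom to follow, with its bonds to C5 and C7. For H7-C5 and H7-C7, 51% of the way along the stretch of the path in which the bonds change, the electronic energy at B3LYP-D3(BJ)/def2-SVP in the gas phase lies 9.5 kcal/mol above the minimum at the reactant end of the path; H7-C5 measures 1.63 Å (bond order 0.21), H7-C7 measures 1.17 Å (0.73). Along the path the bonds change in one stage. Where does the transition state lie? 62% of the stretch of the path in which the bonds change lies before the transition state. How high does the transition state stand? The calculation gives a barrier of 11.2 kcal/mol at B3LYP-D3(BJ)/def2-SVP in the gas phase, in electronic energy, above the minimum at the reactant end of the path. Beside it stands a barrier of 14.6 kcal/mol at ωB97M-V/def2-TZVP//B3LYP-D3(BJ)/def2-SVP in the gas phase, in electronic energy, above the minimum at the reactant end of the path. How far have the two bonds to H7 changed at the transition state? At the transition state the two forming and breaking bonds stand, on average, at 44% of their change in bond order; under 40% counts as early and over 60% as late, so it is central; the per cent of the stretch measures something else, the place on the way. The next bonds to look at are H7-C5 and H7-C7. 96% of the way along the stretch of the path in which the bonds change, the electronic energy at B3LYP-D3(BJ)/def2-SVP in the gas phase lies 3.0 kcal/mol below the minimum at the reactant end of the path; H7-C5 measures 1.11 Å (bond order 0.86), H7-C7 measures 1.97 Å (0.05). The point at 96% of that stretch is not the path's end: its energy stands 13.9 kcal/mol above the minimum at the product end of the path. The step carries a -16.9 kcal/mol reaction energy at B3LYP-D3(BJ)/def2-SVP in the gas phase, in electronic energy, between the minima at the two ends of the path.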